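Five atoms make up the ring of the saddle point in `N#C[C:4]#[N+:3][O-:2].C[C:6](C)=[N:9]C(F)(F)F>>C[C:6]1(C)[O:2][N:3]=[C:4](C#N)[N:9]1C(F)(F)F`: O2, N3 and C4 from one molecule, C6 and N9 from the other. The step drawn here, read from left to right, is a 1,3-dipolar cycloaddition of a nitrile oxide to an imine.

What can be read from the drawing alone? In `N#C[C:4]#[N+:3][O-:2]` a cyano group sits on C4, and N3 carries a formal plus charge beside O2 with its formal minus charge. In `C[C:6](C)=[N:9]C(F)(F)F` two methyl groups sit on C6, and a trifluoromethyl group sits on N9. Two bonds form, C4-N9 and O2-C6. N9-C6 drops to a single bond, and C4-N3 is drawn triple on the left and double on the right.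

A sceptic next asks where the structures behind any energy come from. The saddle point and the minima on both sides were optimised at B3LYP-D3(BJ)/def2-SVP, and every other level is a single point on those structures. Three things then have to be known. How high is the saddle point at the level of the geometry? How far does the product lie from the starting molecules? And how much do those two numbers differ at each of the other levels?

Unless something else is named, barriers are counted from the separated molecules and given in electronic energy, in the gas phase, at B3LYP-D3(BJ)/def2-SVP. The climb from the two molecules to the ring of the saddle point comes out as a 9.1 kcal/mol barrier above the separated molecules, in electronic energy at B3LYP-D3(BJ)/def2-SVP in the gas phase. For the whole passage to `CC1(C)ON=C(C#N)N1C(F)(F)F` the calculation has a reaction energy of -34.6 kcal/mol between the separate, relaxed molecules of the two sides, in electronic energy at B3LYP-D3(BJ)/def2-SVP in the gas phase.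

What happens when the basis set changes and the rest stays? The structures stay as they were. The saddle point now carries a 13.0 kcal/mol barrier above the separated molecules, in electronic energy at B3LYP-D3(BJ)/def2-TZVP//B3LYP-D3(BJ)/def2-SVP in the gas phase. The product side carries a reaction energy of -28.3 kcal/mol between the separate, relaxed molecules of the two sides, in electronic energy at B3LYP-D3(BJ)/def2-TZVP//B3LYP-D3(BJ)/def2-SVP in the gas phase. How large is the shift? With B3LYP-D3(BJ)/def2-SVP as the reference, B3LYP-D3(BJ)/def2-TZVP//B3LYP-D3(BJ)/def2-SVP gives a barrier, counted from the separated molecules, that is 3.9 kcal/mol higher, in electronic energy in the gas phase.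

And with another functional? The structures are still those of the optimisation. Here the saddle point stands at an 11.0 kcal/mol barrier above the separated molecules, in electronic energy at M06-2X/6-31G(d)//B3LYP-D3(BJ)/def2-SVP in the gas phase. The product side stands at a reaction energy of -46.1 kcal/mol between the separate, relaxed molecules of the two sides, in electronic energy at M06-2X/6-31G(d)//B3LYP-D3(BJ)/def2-SVP in the gas phase. Once again the shift has to be stated: with B3LYP-D3(BJ)/def2-SVP as the reference, M06-2X/6-31G(d)//B3LYP-D3(BJ)/def2-SVP gives a barrier, counted from the separated molecules, that is 1.9 kcal/mol higher, in electronic energy in the gas phase.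

One pairing remains to be checked. What does it give for the saddle point? The answer is a 15.8 kcal/mol barrier above the separated molecules, in electronic energy at M06-2X/def2-TZVP//B3LYP-D3(BJ)/def2-SVP in the gas phase. For the product side the calculation has a reaction energy of -38.5 kcal/mol between the separate, relaxed molecules of the two sides, in electronic energy at M06-2X/def2-TZVP//B3LYP-D3(BJ)/def2-SVP in the gas phase. The last shift completes the account: with B3LYP-D3(BJ)/def2-SVP as the reference, M06-2X/def2-TZVP//B3LYP-D3(BJ)/def2-SVP gives a barrier, counted from the separated molecules, that is 6.7 kcal/mol higher, in electronic energy in the gas phase.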